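`CN(C)C(=O)[CH-:6][S@+:2](C)[CH2:9][CH:8]=[CH2:5]>>CN(C)C(=O)[C@H:6]([CH2:5][CH:8]=[CH2:9])[S:2]C`

`C[S@+:2]([CH2:9][CH:8]=[CH2:5])[CH-:6]c1ccc([N+](=O)[O-])cc1>>C[S:2][C@H:6](c1ccc([N+](=O)[O-])cc1)[CH2:5][CH:8]=[CH2:9]`

Each of the two reactions drawn here, read from left to right, is a [2,3]-sigmatropic rearrangement of an allylic sulfonium or ammonium ylide.

The single change between the two structures lies on C6: the dimethylcarbamoyl member carries a dimethylcarbamoyl group there, bound through its carbonyl carbon, and the 4-nitrophenyl member carries a 4-nitrophenyl group, bound through the ring carbon para to the nitro group. The remaining atoms are drawn alike in both reactants. Each reactant is a sulfur ylide: S2 bears a formal positive charge and C6, bonded to it, a formal negative charge. S2 also carries a methyl group and an allyl chain, which runs from C9 through C8 to the terminal carbon C5, with a double bond between C5 and C8. In both reactions C5-C6 forms and C9-S2 breaks. C5-C8 drops to a single bond, and C8-C9 rises to a double bond. The varied group is attached directly to C6, an atom that gains a bond to carbon and keeps its bond to sulfur; no bond within the group is drawn as changing. Each product is a neutral thioether with no formal charges on S2 or C6. In it, S2 holds its methyl group and C6, and C6 is a stereocentre bearing a hydrogen, the varied group, the sulfur and the allyl chain, now attached through C5 and ending in a methylene at C9.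

Both kinds of energy rest on the geometries computed at B3LYP-D3(BJ)/def2-SVP, and the harmonic frequencies are computed there too; the barriers are given at B3LYP-D3(BJ)/def2-SVP, in the gas phase, all of them; no lower barrier is named where the two lie within 1.0 kcal/mol; the zero of both barriers is the reactant at its lowest located minimum; a free energy here means 298.15 K and an ideal gas at 1 atm for every molecule.

In electronic energy the barrier is 7.4 kcal/mol for the dimethylcarbamoyl member and 1.2 kcal/mol for the 4-nitrophenyl member: the two lie 6.2 kcal/mol apart, and the 4-nitrophenyl member has the lower barrier.

The barriers in free energy are 7.5 kcal/mol for the dimethylcarbamoyl member and 1.3 kcal/mol for the 4-nitrophenyl member, a gap of 6.2 kcal/mol with the 4-nitrophenyl member as the lower.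

From electronic energy to free energy the dimethylcarbamoyl member's barrier moves by +0.1 kcal/mol and the 4-nitrophenyl member's by +0.1 kcal/mol; the gap, the 4-nitrophenyl member's barrier less the dimethylcarbamoyl member's, stays at -6.2 kcal/mol: unchanged to the tenth.

Taking the counted pairs of the class together, 30 pairs of 38 reactions, a gap moves by 0.3 kcal/mol in the median where a barrier moves by 0.7 kcal/mol (sizes alone), and by 0.6 kcal/mol or less in eight pairs of ten; the order that is called in electronic energy, in 15 pairs, stands in free energy in 13, is turned round in none and is too close to call in 2; this pair is one of those counted.

For a further pair of this class, the gap in electronic energy stands for the gap in free energy, give or take 0.6 kcal/mol in eight cases of ten; against a gap's 0.3 kcal/mol, a barrier's own median move is 0.7 kcal/mol: twice as much or more; these numbers leave aside how near the harmonic treatment comes to the truth.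

With 0.0 kcal/mol, the move of this pair's gap lies within the allowance of 0.6 kcal/mol; the 4-nitrophenyl member has the lower barrier in electronic energy and in free energy alike: the order holds.

How often such an estimate holds was counted on some computed cases of the class; for further cases it may hold less often.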